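Two molecules react: a linear chain of three atoms, a terminal nitrogen, a central nitrogen and a terminal oxygen, and an enol acetate whose carbon-carbon double bond carries the acetoxy group at one end and two methyl groups at the other. The labelled reaction is `[N-:1]=[N+:6]=[O:7].CC(=O)O[CH:2]=[C:9](C)C>>CC(=O)O[C@@H:2]1[N:1]=[N:6][O:7][C:9]1(C)C`. Two bonds form, O7-C9 and N1-C2, and a five-membered ring closes. Partner A is `[N-:1]=[N+:6]=[O:7]`, which bears N1, N6 and O7, and partner B is `CC(=O)O[CH:2]=[C:9](C)C`, which bears C2 and C9. Where the path begins, the two partners lie side by side in one complex.

Atom by atom, the IAO charge, at B3LYP-D3(BJ)/def2-SVP, in e at the reactant end of the path, then at the transition state, then at the product end: O7 -0.30, -0.31, -0.28; N6 0.47, 0.29, 0.10; N1 -0.18, -0.18, -0.17; C9 0.00, 0.09, 0.19; C2 0.00, 0.04, 0.13. N6 is the central atom of the three-atom chain, drawn with a formal positive charge between N1 and O7, and on the way to the transition state N6 has become more negative by 0.18 e: the largest such shift among the labelled atoms. The alkene carbons C2 and C9 belong to the enol acetate, and partner B as a whole bears a net charge of +0.20 e at the transition state: it has given up that much negative charge to the other partner.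

The Wiberg bond orders (IAO basis, at B3LYP-D3(BJ)/def2-SVP) of the bonds that change, again at the reactant end of the path, the transition state and the product end: O7-C9 0.00, 0.30, 0.89; N1-C2 0.00, 0.42, 0.96; O7-N6 1.54, 1.38, 1.06; C9-C2 1.82, 1.40, 0.95; N1-N6 2.37, 2.08, 1.89. A synchronicity of 1 would mean that the bonds that form or break (O7-C9 and N1-C2) have all gone through the same share of their change in bond order at the transition state; it is 0.87, and the bonds that only change their order are not counted in it. N1-C2 joins the terminal nitrogen to the alkene carbon that holds the acetoxy group; N1-C2 makes up 58% of the stretching of the two forming bonds in the transition state's imaginary mode (471i cm-1): the largest share. Added up over the changing bonds that end at one atom, the Wiberg orders at the reactant end of the path, at the transition state and at the product end come to: N6 (O7-N6 and N1-N6): 3.91, 3.46, 2.95, at the transition state neither lowest nor highest by as much as 0.10. For the closure of the ring of five reacting atoms the calculation gives a 30.0 kcal/mol barrier in electronic energy above the separated molecules at ωB97M-V/def2-TZVP//B3LYP-D3(BJ)/def2-SVP in the gas phase.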